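In `O=[C:6]1[CH2:3][C@@H:1](C2CC2)[O:7]1` a four-membered ring holds the carbonyl carbon C6, the methylene carbon C3, the carbon C1 and the ring oxygen O7. C6 carries an oxygen outside the ring, C1 carries a cyclopropyl group and one hydrogen, and O7 joins C1 to C6. The labelled reaction is `O=[C:6]1[CH2:3][C@@H:1](C2CC2)[O:7]1>>O=[C:6]=[CH2:3].C1CC1[CH:1]=[O:7]`. Two ring bonds are given up: C3-C1 breaks and O7-C6 breaks. The other two ring bonds stay and end as the links inside the two fragments: C3-C6 rises to a double bond in `C=C=O`, and C1-O7 rises to a double bond in `O=CC1CC1`.

From the structures alone, the forecaster reasoned that the two breaking bonds differ in character. It reasoned that the polar bond between the acyl carbon and the ring oxygen would stretch more readily, helped by the lone pairs on O7 and by the growing ketene unit. The cyclopropyl group was thought to support positive character developing at C1. O7-C6 was therefore expected to change before C3-C1. The forecaster pictured a single continuous passage over one transition state, with no intermediate. The forecaster judged that the transition state would be central, since the carbon-carbon cleavage should still be incomplete at the top. For the barrier the forecaster argued that relief of the small ring and the two new double bonds would help, and it guessed a value on that footing.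

Two conventions are needed to follow the path: barriers are counted from the minimum at the reactant end of the path; unless something else is named they are given in electronic energy, in the gas phase, at B3LYP-D3(BJ)/def2-SVP, and bond orders are Wiberg bond orders in the IAO basis and charges are IAO charges.

What do the two ring bonds look like on the way up from the reactant end? In the calculation, at 24% of the stretch of the path in which the bonds change the electronic energy at B3LYP-D3(BJ)/def2-SVP in the gas phase is 32.9 kcal/mol above the minimum at the reactant end of the path, with C3-C1 at 1.89 Å (bond order 0.82), O7-C6 at 1.44 Å (0.89). The next thing to ask is where the top of the profile stands. The computed path shows that the transition state lies at 60% of the stretch of the path in which the bonds change. Its height comes out as a barrier of 52.5 kcal/mol in electronic energy above the minimum at the reactant end of the path at B3LYP-D3(BJ)/def2-SVP in the gas phase. A single-point evaluation on the same geometries gives a barrier of 56.9 kcal/mol in electronic energy above the minimum at the reactant end of the path at ωB97M-V/def2-TZVP//B3LYP-D3(BJ)/def2-SVP in the gas phase. On the height, the blind forecast of 45.0 kcal/mol for the barrier in electronic energy above the minimum at the reactant end of the path at B3LYP-D3(BJ)/def2-SVP in the gas phase came out 7.5 kcal/mol too low. As to the location of the saddle point, the blind forecast that the transition state would be central holds: judged by how far the bond changes have come, the transition state is central.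

The sequence of the two cleavages can be examined through the point at which each bond has gone through its midpoint of change. For the carbon-carbon bond, C3-C1 is half changed at 50% of the stretch of the path in which the bonds change; for the carbon-oxygen bond, O7-C6 is half changed at 58% of that stretch. The blind forecast that O7-C6 would change before C3-C1 along the path has the numbers leaning against it: they put C3-C1 ahead, though not by enough on every measure for a firm call.

Beyond the saddle point the matter of interest is how much bonding remains between the two fragments at the product end of the stretch. There, at 99% of the stretch of the path in which the bonds change the electronic energy at B3LYP-D3(BJ)/def2-SVP in the gas phase is 36.9 kcal/mol above the minimum at the reactant end of the path, with C3-C1 at 2.66 Å (bond order 0.03), O7-C6 at 2.20 Å (0.09). Regarding the overall form of the path, the blind forecast that the path would run in one stage holds: along the path the bonds change in one stage.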